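How high is the barrier that a rhodium centre must pass when its hydrogen moves onto a bound alkene, and where does the path end relative to its start? The drawing sets out the case: `[RhH:3]<-1(<-[C-:2]#[O+])(<-[CH2:4]=[CH:5]1Cn1nnc(c1)/C=C\c1sccc1)(<-[C-]#[O+])<-[P](C(C)(C)C)(C(C)(C)C)C(C)(C)C>>[Rh:3](<-[P](C(C)(C)C)(C(C)(C)C)C(C)(C)C)(<-[C-:2]#[O+])([C@H:5](Cn1cc(nn1)/C=C\c1cccs1)[CH3:4])<-[C-]#[O+]`. OrbMol v2 (a neural network potential) supplied the energies and coordinates. In the starting complex Rh3 carries tri-tert-butylphosphine and two carbon monoxide ligands. Of those carbonyl groups, only the one through C2 carries a label. Beside them stand H3 and a terminal alkene, held side-on through C4 and C5. A methylene group on C5 leads to a nitrogen of a triazole ring, and a carbon of that ring carries an alkene bridge to a thiophene ring, joined through the carbon beside its sulfur. That whole arm keeps its connections from one side of the drawing to the other.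

The change drawn is an insertion of an alkene into a rhodium-hydrogen bond that gives the branched alkyl. In the drawing C4-H3 forms while Rh3-H3 and Rh3-C4 break. In the end structure Rh3 holds C5 alone, C4 is a methyl group with the former H3 among its hydrogens, and C5 bears four different groups. This is a single step of the cycle, from a complex treated as formed.

The drawing gives connections alone; the path of the atoms and its cost remain open. How does the alkene lie against the hydride at the outset? The alkene starts turned across the bond from Rh3 to H3 and must line up on the way. How many ligand arrangements enter the account? One arrangement of the ligands was computed.

How far has H3 travelled at the saddle? Rh3-H3 goes from 1.55 Å in the starting form to 1.61 Å at the top of the barrier. C4-H3 goes from 1.54 Å at the top of the barrier to 1.09 Å in the final form. The angle Rh3-H3-C4 measures 90° at the top of the barrier. How does the metal hold the two alkene carbons at that point? At the top of the barrier Rh3-C4 measures 2.23 Å, and Rh3-C5 is 2.13 Å at the top of the barrier. What becomes of the bond joining those carbons? C5-C4 moves from 1.39 Å in the starting form to 1.44 Å at the top of the barrier and to 1.53 Å in the final form. Does the carbonyl group labelled at C2 take part? In the starting form Rh3-C2 is 1.92 Å, at the top of the barrier 1.95 Å.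

OrbMol v2 approximates ωB97M-V/def2-TZVPD; a small network taught at this level on like steps corrected its electronic energies. Zero-point energy is not part of the electronic energies, while a hydrogen moves in this step. Barriers start from the starting form, as gas-phase electronic energy. The insertion requires a climb of 18.1 kcal/mol to the saddle point. One starting conformer lies behind the barrier. The end lies 3.5 kcal/mol below the start. From the final form, the path presents an activation barrier of 21.6 kcal/mol for the way back.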